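Each reactant in `N#CC[N:1]=[N+:5]=[N-:6].N#C[CH:4]=[CH2:7]>>N#CC[N:1]1[N:5]=[N:6][C@@H:4](C#N)[CH2:7]1` carries a cyano group: in `N#CC[N:1]=[N+:5]=[N-:6]` it stands on a methylene carbon bonded to N1, and in `[CH2:7]=[CH:4]C#N` it stands directly on C4. The step drawn here, read from left to right, is a 1,3-dipolar cycloaddition of an azide to an alkene.

What does the azide bring to the step? In `N#CC[N:1]=[N+:5]=[N-:6]` the chain of three nitrogens runs N1, N5, N6. N1 bears the cyanomethyl group and is drawn with a double bond to N5. N5 carries a formal positive charge and is drawn with a second double bond, to N6. N6, the terminal atom, carries a formal negative charge and has no other substituent.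

What does the alkene bring? In `N#C[CH:4]=[CH2:7]` a double bond joins C4 and C7. C4 bears the cyano group and one hydrogen, and C7 is a methylene end with two hydrogens.

Which atoms of the two molecules are joined? N1, the substituted end of the azide, bonds to C7, the methylene end of the alkene: N1-C7 forms. N6, the unsubstituted end, bonds to the carbon that bears the cyano group: N6-C4 forms.

What becomes of the drawn double bonds? N1-N5 drops to a single bond, and C7-C4 drops to a single bond.

What is new in the product? `N#CC[N:1]1[CH2:7][C@H:4](C#N)[N:6]=[N:5]1` holds a five-membered ring closed by the two new bonds, with a double bond between N5 and N6 and no formal charges. N1 now bears the cyanomethyl group, N5 and C7, and C4 bears the cyano group, one hydrogen, N6 and C7, and is drawn as a stereocentre.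

Barriers from the separated molecules, in electronic energy, in the gas phase, on geometries optimised at B3LYP-D3(BJ)/def2-SVP. The barrier of this step: 11.8 kcal/mol at B3LYP-D3(BJ)/def2-SVP; 15.6 kcal/mol at B3LYP-D3(BJ)/def2-TZVP; the move, +3.8 kcal/mol. Over 443 steps of the class, computed alike, that change has a median of +4.2 kcal/mol; its middle eight tenths run from +3.4 kcal/mol to +5.3 kcal/mol: this step lies inside that span. What to allow for on a next step of this class computed alike: 1.1 kcal/mol around the barrier at B3LYP-D3(BJ)/def2-SVP with the class's median added, as in eight of ten or more of these steps. Held against this step: the sum, 16.0 kcal/mol, lies 0.4 kcal/mol from the barrier at B3LYP-D3(BJ)/def2-TZVP, 15.6 kcal/mol: inside the allowance.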